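Student: What does the path of this step look like, from the two starting molecules to the new ring?

Tutor: Let us begin with the drawing, and read it slowly: `COC[C:4]#[N+:2][N-:8]C.C1C[C:7](=[O:6])C1>>COC[C:4]1=[N:2][N:8](C)[C:7]2(CCC2)[O:6]1`. Take the left molecule. C4 carries a methoxymethyl group and is drawn with a triple bond to N2, which bears the formal positive charge. N2 is joined to N8, which bears the formal negative charge and carries a methyl group. So C4, N2 and N8 make a chain of three atoms with a group on each end. Now take the right molecule. C7 is a carbonyl carbon and a member of a four-membered ring, and O6 is its oxygen, with nothing else attached to it. As drawn, from left to right, this step is a 1,3-dipolar cycloaddition of a nitrile imine to a carbonyl group.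

Compare the two sides of the drawing. Two bonds form: C4-O6 and N8-C7. Each end of the chain finds one end of the carbonyl group, so a five-membered ring closes, made of C4, N2, N8, C7 and O6. C7 now belongs to both rings. O6-C7 drops to a single bond, and C4-N2 is drawn double on the right, where the left side has it triple. The formal charges of the left side are gone on the right. The drawing leaves open how high the path climbs and where along it the transition state lies.

To follow this on the path we need two conventions. Here the level is B3LYP-D3(BJ)/def2-SVP in the gas phase, energies are told in electronic energy and a barrier is measured from the complex of the two partners, save where something else is named. Also, bond orders are Wiberg bond orders in the IAO basis. The path runs in one stage.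

Look at the two pairs of atoms that will be bonded, C4 with O6 and N8 with C7. 3% into the stretch of the path in which the bonds change, the electronic energy at B3LYP-D3(BJ)/def2-SVP in the gas phase stands at 6.6 kcal/mol above the complex of the two partners; C4-O6 is 2.58 Å long (bond order 0.03), N8-C7 is 2.52 Å long (0.08).

How high is the barrier? The climb comes out as a 12.7 kcal/mol barrier in electronic energy above the complex of the two partners at B3LYP-D3(BJ)/def2-SVP in the gas phase. Beside it stands a 13.3 kcal/mol barrier in electronic energy above the complex of the two partners at ωB97M-V/def2-TZVP//B3LYP-D3(BJ)/def2-SVP in the gas phase.

Where does the transition state lie on the way? 45% of the stretch of the path in which the bonds change lies before the transition state.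

How far have the two forming bonds come there? The two forming bonds have made 28% of their change in bond order at the transition state, on average: by that measure (under 40% early, over 60% late) it is early; where it lies on the way, in per cent of the stretch, is another measure.

Return now to C4-O6 and N8-C7, at a point on the far side of the transition state. 51% into the stretch of the path in which the bonds change, the electronic energy at B3LYP-D3(BJ)/def2-SVP in the gas phase stands at 12.3 kcal/mol above the complex of the two partners; C4-O6 is 2.03 Å long (bond order 0.30), N8-C7 is 2.07 Å long (0.39). The path goes on beyond the point at 51% of that stretch: the energy there is still 51.2 kcal/mol above the minimum at the product end of the path. The calculation gives a -38.9 kcal/mol reaction energy in electronic energy between the minima at the two ends of the path at B3LYP-D3(BJ)/def2-SVP in the gas phase.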